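Notes to self, drawing first: `CC(=O)c1ccc([C:8](=O)[O:4]/[CH:3]=[N:2]/C)cc1>>CC(=O)c1ccc([C:8](=O)[N:2](C)[CH:3]=[O:4])cc1`. On the left, N2 carries a methyl group and a double bond to C3. C3 carries one hydrogen and O4, and O4 links to C8. C8 is a carbonyl carbon on the benzene ring, and an acetyl group sits para to it. On the right, N2 carries the methyl group, C3 and C8, and C3 now has its double bond to O4.

As drawn, from left to right, this step is a Mumm rearrangement.

Reading the two sides against each other: N2-C8 forms, O4-C8 breaks, C3-O4 rises to a double bond and C3-N2 drops to a single bond.

The forecaster pictured N2, C3, O4 and C8 all bonded at once, with C8 turning tetrahedral. It reasoned that the acetyl group should pull electron density away and make C8 easier to attack. The forecaster argued that a nitrogen already conjugated with an oxygen would be a weak nucleophile. The forecaster concluded that these effects should balance in the barrier. For the overall energy, the forecaster reasoned that a carbon-oxygen double bond would be stronger than the carbon-nitrogen one it replaced. It also expected nitrogen to donate into a carbonyl better than oxygen. The forecaster expected a clearly downhill step, tempered by one nitrogen lone pair shared between two carbonyl groups.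

Now the count. Convention for these notes: unless something else is named, an energy here is an electronic energy at ωB97M-V/def2-TZVP on geometries from B3LYP-D3(BJ)/def2-SVP in the gas phase, and a barrier is counted from the reactant at its lowest located minimum.

For this saddle point the calculation gives a barrier in electronic energy above the reactant at its lowest located minimum at ωB97M-V/def2-TZVP//B3LYP-D3(BJ)/def2-SVP in the gas phase that comes to 24.1 kcal/mol. The blind forecast of 27.0 kcal/mol for the barrier in electronic energy above the reactant at its lowest located minimum at ωB97M-V/def2-TZVP//B3LYP-D3(BJ)/def2-SVP in the gas phase lies 2.9 kcal/mol over the calculated value.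

Next, the zero. The path has a starting point of its own, and from it I get a barrier in electronic energy above the minimum at the reactant end of the path at ωB97M-V/def2-TZVP//B3LYP-D3(BJ)/def2-SVP in the gas phase that comes to 22.7 kcal/mol.

Then the levels, on unchanged geometries: the barrier in electronic energy above the reactant at its lowest located minimum in the gas phase, always with the saddle point and the minima on both sides as optimised at B3LYP-D3(BJ)/def2-SVP, comes to 22.4 kcal/mol at B3LYP-D3(BJ)/def2-SVP, 21.8 kcal/mol at B3LYP-D3(BJ)/def2-TZVP, 26.6 kcal/mol at M06-2X/6-311+G(d,p), 21.6 kcal/mol at PBE0-D3(BJ)/def2-TZVP and 24.1 kcal/mol at ωB97M-V/def2-TZVP. Each shift gets its own line in my notes. Set against B3LYP-D3(BJ)/def2-SVP, B3LYP-D3(BJ)/def2-TZVP//B3LYP-D3(BJ)/def2-SVP moves the barrier, counted from the reactant at its lowest located minimum, by 0.6 kcal/mol, which counts as about the same, both in electronic energy in the gas phase. Set against B3LYP-D3(BJ)/def2-SVP, PBE0-D3(BJ)/def2-TZVP//B3LYP-D3(BJ)/def2-SVP moves the barrier, counted from the reactant at its lowest located minimum, by 0.8 kcal/mol, which counts as about the same, both in electronic energy in the gas phase. Set against B3LYP-D3(BJ)/def2-SVP, M06-2X/6-311+G(d,p)//B3LYP-D3(BJ)/def2-SVP raises the barrier, counted from the reactant at its lowest located minimum, by 4.2 kcal/mol, both in electronic energy in the gas phase.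

Continuum solvent comes last, with two models for each of the two solvents. Going from the gas phase to a conductor-like polarizable continuum model of acetonitrile at B3LYP-D3(BJ)/def2-SVP, in electronic energy, moves the barrier, counted from the reactant at its lowest located minimum, by 0.9 kcal/mol, which counts as about the same, while going from the gas phase to the SMD (solvation model based on density) continuum model of acetonitrile at B3LYP-D3(BJ)/def2-SVP, in electronic energy, lowers the barrier, counted from the reactant at its lowest located minimum, by 1.4 kcal/mol. Going from the gas phase to a conductor-like polarizable continuum model of toluene at B3LYP-D3(BJ)/def2-SVP, in electronic energy, moves the barrier, counted from the reactant at its lowest located minimum, by 0.5 kcal/mol, which counts as about the same, while going from the gas phase to the SMD (solvation model based on density) continuum model of toluene at B3LYP-D3(BJ)/def2-SVP, in electronic energy, lowers the barrier, counted from the reactant at its lowest located minimum, by 1.3 kcal/mol.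

Finally, where the step leads. The path closes with a reaction energy of -15.3 kcal/mol in electronic energy between the minima at the two ends of the path at ωB97M-V/def2-TZVP//B3LYP-D3(BJ)/def2-SVP in the gas phase. The optimising level has a reaction energy of -17.4 kcal/mol in electronic energy between the minima at the two ends of the path at B3LYP-D3(BJ)/def2-SVP in the gas phase. The separated molecules show a reaction energy of -17.8 kcal/mol in electronic energy between the separate, relaxed molecules of the two sides at ωB97M-V/def2-TZVP//B3LYP-D3(BJ)/def2-SVP in the gas phase. On this last quantity, the blind forecast of -17.0 kcal/mol for the reaction energy in electronic energy between the separate, relaxed molecules of the two sides at ωB97M-V/def2-TZVP//B3LYP-D3(BJ)/def2-SVP in the gas phase lies 0.8 kcal/mol over the calculated value and counts as a hit.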